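`O=[C:1]=[C:5](Cl)Cl.ClC(Cl)=[C:2]=[O:8]`

Two bonds form here, C5-C2 and C1-O8; C5-C1 drops to a single bond, and C2-O8 drops to a single bond. Both starting molecules are the same compound, dichloroketene, `O=C=C(Cl)Cl`: a chain of oxygen, carbon and carbon, with two chlorines on the end carbon. The labels tell the two copies apart. In the copy drawn as `O=[C:1]=[C:5](Cl)Cl`, the central carbon is C1 and the carbon with the two chlorines is C5, while the oxygen on C1 has no label. In the copy drawn as `ClC(Cl)=[C:2]=[O:8]`, the central carbon is C2 and its oxygen is O8, while the carbon with the two chlorines has no label. One copy brings its carbon-carbon double bond to the new ring, and the other brings its carbon-oxygen double bond.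

The product is `O=[C:1]1[C:5](Cl)(Cl)[C:2](=C(Cl)Cl)[O:8]1`. Its ring has four members: three carbons and one oxygen. Going round it, the order is C1, C5, C2, O8 and back to C1. C1 is now the carbonyl carbon of a cyclic ester, with its unlabelled oxygen still doubly bonded and outside the ring, and with O8 as its ring neighbour. C5 stands between C1 and C2 and keeps both its chlorines, so it now carries four single bonds. C2 is bonded to C5 and O8 in the ring. It keeps its double bond to the unlabelled carbon, which stays outside the ring and still carries its two chlorines. O8 ends up with two single bonds, one to C2 and one to C1. Of the four chlorines, two stand on the ring at C5 and two on the carbon outside the ring.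

As drawn, this reaction is a [2+2] cycloaddition of two ketenes to a 4-alkylidene beta-lactone (the diketene type); a card of that class is counted over 37 such reactions that we have computed ourselves, each with a path that joins its two ends; all of them pair two disubstituted ketenes. The level is ωB97M-V/def2-TZVP//B3LYP-D3(BJ)/def2-SVP in the gas phase, the energies are electronic, and a barrier counts from the separated molecules. On the card the middle eight tenths of the barriers run from 12.7 kcal/mol to 23.3 kcal/mol, around a median of 16.9 kcal/mol. The card's test on itself: each member is left out in turn and given the median of the others; the mean absolute error is 3.6 kcal/mol, and 38% of the estimates lie within two kcal/mol. The card's estimate for this reaction, made without it, comes to 16.8 kcal/mol. The barrier from the calculation itself is 20.0 kcal/mol. Against the card's middle eight tenths this barrier lies inside the span. The estimate is 3.2 kcal/mol too low; this miss is about as large as the card's mean error, 3.6 kcal/mol. At the saddle point, for C5-C2 eight of ten of the card's reactions have 1.76 Å to 2.11 Å, the card estimates 1.99 Å, and the calculation gives 1.94 Å; for C1-O8 eight of ten of the card's reactions have 2.18 Å to 2.48 Å, the card estimates 2.35 Å, and the calculation gives 2.51 Å. By how far its bonds have changed, this is an early transition state.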